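In `N#C[C@H:3]1C[CH:5]=[CH:4][CH:8]=[CH:6]1>>N#C[C:3]1=[CH:6][CH:8]=[CH:4][CH2:5]C1`, a cyano group and the hydrogen H3 both sit on C3, the one stereocentre of the reactant, and the ring neighbours of C3 are the alkene carbon C6 and an unlabelled methylene group. As drawn, from left to right, this step is a [1,5]-sigmatropic hydrogen shift. The reactant `N#C[C@@H:3]1[CH:6]=[CH:8][CH:4]=[CH:5]C1` is a cyclohexadiene whose six-membered ring runs from C3 through C6, C8, C4 and C5 to the methylene group and back to C3. Its two double bonds are C6-C8 and C4-C5, joined through the single bond C8-C4 into one conjugated diene. C6 is the diene end bonded to C3; C5, the other diene end, bears one hydrogen and is bonded to the methylene group. C8 and C4 are the inner diene carbons, and each of them also bears one hydrogen. In the step, H3-C3 breaks and H3-C5 forms, which carries H3 along the five-atom chain C3, C6, C8, C4, C5 from one end to the other. C3-C6 rises to a double bond and C8-C4 rises to a double bond, while C6-C8 and C4-C5 each drop to a single bond. The cyano group stays on C3, and the methylene group stays between C3 and C5. In the product `N#C[C:3]1=[CH:6][CH:8]=[CH:4][CH2:5]C1`, C3 is an alkene carbon bearing the cyano group, C5 is a second methylene group, and the stereocentre is gone. Barriers from the reactant at its lowest located minimum, in electronic energy, in the gas phase, on geometries optimised at B3LYP-D3(BJ)/def2-SVP. +0.2 kcal/mol: by so much this step's barrier moves from M06-2X/def2-TZVP, 41.9 kcal/mol, to ωB97M-V/def2-TZVP, 42.1 kcal/mol. Its class, 502 steps computed alike, has a median of +0.2 kcal/mol for that change, with eight of ten from -0.4 kcal/mol to +1.0 kcal/mol: this step lies inside that span. Between M06-2X/def2-TZVP and ωB97M-V/def2-TZVP the class's median move is small, +0.2 kcal/mol: on a next step of this class computed alike it is the allowance that counts: 0.8 kcal/mol around the barrier at M06-2X/def2-TZVP with the median added, as in eight of ten or more of these steps. On this step itself 41.9 kcal/mol with the median added gives 42.1 kcal/mol, 0.0 kcal/mol from the 42.1 kcal/mol at ωB97M-V/def2-TZVP: within that allowance.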